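What can be read off the drawing before any number is asked for? The reactant is `N/[C:2](O[CH:4]=[O:8])=[CH:7]\O`. C2 carries an amino group and the ester oxygen, and it is doubly bonded to C7, which bears a hydroxyl group and a hydrogen. The same ester oxygen links C2 to C4, the carbon of a formyl group, and C4 is doubly bonded to O8. The product is `N[C@:2]12O[C@H:4]1[O:8][C@@H:7]2O`. Two bonds are new in it. C2-C4 forms and closes a ring of three atoms through the ester oxygen. C7-O8 forms and closes a ring of four atoms, made of C2, C4, O8 and C7. C2-C7 drops to a single bond. C4-O8 drops to a single bond. The four reacting atoms form a ring of four in the transition state.

What would one expect from the structures alone? The forecaster reasoned that a cage of two small fused rings should cost much energy to make. It reasoned that the transition state of such a costly step should therefore lie late. The forecaster judged C4 to be the electrophilic centre and pictured C2 as the carbon to which the hydroxyl group on C7 pushes electron density. It thought that C2 would therefore attack C4 at the outset, and that O8 would close onto C7 only afterwards. The forecaster concluded that the path should look like two stages under one transition state. The forecaster expected a very high barrier, since it thought that a four-centre union of two double bonds should be thermally disfavoured.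

Each of these claims needs something to be known, and the conventions have to be fixed beforehand. On the energies: unless something else is named, an energy here is an electronic energy at B3LYP-D3(BJ)/def2-SVP in the gas phase, and a barrier is counted from the minimum at the reactant end of the path. On the bonds: the bond orders are of Wiberg's kind, in the IAO basis and the charges are IAO charges.

Where do the two pairs of atoms stand on the way up, and what has been paid there? The calculation finds that at 23% of the stretch of the path in which the bonds change the electronic energy at B3LYP-D3(BJ)/def2-SVP in the gas phase is 56.8 kcal/mol above the minimum at the reactant end of the path, with C2-C4 at 1.77 Å (bond order 0.31), C7-O8 at 2.36 Å (0.07).

How high is the top? The calculation gives a 69.1 kcal/mol barrier in electronic energy above the minimum at the reactant end of the path at B3LYP-D3(BJ)/def2-SVP in the gas phase, and beside it a 65.0 kcal/mol barrier in electronic energy above the minimum at the reactant end of the path at ωB97M-V/def2-TZVP//B3LYP-D3(BJ)/def2-SVP in the gas phase. On the height, the blind forecast of 48.0 kcal/mol for the barrier in electronic energy above the minimum at the reactant end of the path at B3LYP-D3(BJ)/def2-SVP in the gas phase came out 21.1 kcal/mol too low.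

Where on the path does this top lie? By the calculation, the transition state comes at 45% of the stretch of the path in which the bonds change. On its position, the blind forecast that the transition state would be late does not hold: judged by how far the bond changes have come, the transition state is central.

What remains to be looked at beyond the top is the closing of the four-membered ring between C7 and O8, with the three-membered ring beside it. Close to the product end, the calculation finds that at 95% of the stretch of the path in which the bonds change the electronic energy at B3LYP-D3(BJ)/def2-SVP in the gas phase is 45.0 kcal/mol above the minimum at the reactant end of the path, with C2-C4 at 1.45 Å (bond order 0.96), C7-O8 at 1.65 Å (0.78).

Is there a break in the course of the bond changes? On the shape of the path, the blind forecast that the path would run in two stages does not hold: along the path the bonds change in one stage.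

And which of the two new bonds goes ahead of the other? At the top itself, C2-C4 is further along than C7-O8 at the transition state. On the sequence along the whole path, the blind forecast that C2-C4 would change before C7-O8 along the path has the numbers leaning in its favour: they put C2-C4 ahead, though not by enough on every measure for a firm call.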